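`[H]/N=C(\C)[NH:8][O:7][CH2:4]C`

C4-N8 has to form and C4-O7 has to break in `[H]/N=C(\C)[NH:8][O:7][CH2:4]C>>[H]/N=C(\C)[N@H+:8]([O-:7])[CH2:4]C`: how far apart do two kinds of calculation place the barrier of this step, does the step go with its class, and what is to be allowed for on a next step of the class?

A class here gathers steps in which the same bonds change; in this step a carbon-nitrogen bond forms and a carbon-oxygen bond breaks; its fellow members are steps that start from one molecule, from two public data sets, recomputed here. The sorting looks at the changing bonds and at which of them share an atom, at nothing beyond in the molecule; the members hold up to 10 non-hydrogen atoms.

The reactant is an open chain. C4 is a methylene carbon that carries a methyl group and is bound to O7, and O7 links it to N8. N8 bears one hydrogen and the central carbon of an amidine unit; that carbon holds a methyl group and a double bond to a terminal nitrogen with its own hydrogen. The two changing bonds share C4, and O7 and N8 are neighbours, so the ethyl group passes between adjacent atoms, from O7 to N8. The new bond in the product is C4-N8, and C4 now bears N8 in place of O7. N8 now bears four different substituents, namely hydrogen, O7, C4 and the amidine carbon, and it carries a formal positive charge; it is drawn as a stereocentre of one definite configuration. O7, now bound to N8 alone, carries a formal negative charge.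

On geometries from B3LYP-D3(BJ)/def2-SVP throughout: electronic energies in the gas phase, with barriers from the minimum at the reactant end of the path. 75.2 kcal/mol at B3LYP-D3(BJ)/def2-SVP, 74.7 kcal/mol at ωB97M-V/def2-TZVP: this step's barrier moves by -0.5 kcal/mol between the two. For that change the class's median is -0.6 kcal/mol over 120 steps computed alike; eight of ten lie between -2.1 kcal/mol and +3.6 kcal/mol; this step lies inside that span. A median move of -0.6 kcal/mol is less than the scatter around it: the allowance counts for more than the median; the barrier at ωB97M-V/def2-TZVP of a next step computed alike is estimated by its barrier at B3LYP-D3(BJ)/def2-SVP with the class's median added, give or take 4.2 kcal/mol: in the class itself that held for eight of ten or more of the steps. This step's own barriers, 75.2 kcal/mol at B3LYP-D3(BJ)/def2-SVP and 74.7 kcal/mol at ωB97M-V/def2-TZVP, differ by 0.5 kcal/mol; the sum with the median, 74.6 kcal/mol, is 0.1 kcal/mol off, within the allowance. This step is one of the 120 steps counted.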